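Worth keeping for later, read straight off the drawing: a methyl ketone and an alkene with an amino group on its end carbon, both in one open chain, `C[C:2](C/[C:1](C)=[CH:4]/N)=[O:7]>>C[C:2]12C[C:1]1(C)[CH:4](N)[O:7]2`. What changes in this step is this: a carbon-carbon bond forms, a carbon-oxygen bond forms, a carbon-carbon double bond becomes a single bond and a carbon-oxygen double bond becomes a single bond; the class of this step holds steps that start from one molecule, taken from a public data set and computed anew, that share one pattern of such changes with it. Membership goes by the changing bonds and by which of them share an atom, not by what else the molecule bears; the largest member has 9 non-hydrogen atoms. The ketone carbon C2 bears a methyl group and the carbonyl oxygen O7, and a single methylene links it to C1. C1 is the inner alkene carbon: it bears its own methyl group and that methylene, and it is double-bonded to C4. C4 is the outer alkene carbon, with one hydrogen and a primary amino group. The reacting atoms are the two ends of the carbon-carbon double bond and the two ends of the carbonyl. C2-C1 forms across the methylene, and C4-O7 forms between the carbonyl oxygen and the amino-bearing carbon. C1-C4 drops to a single bond, and C2-O7 drops to a single bond. The product is bicyclic: a three-membered carbon ring of C1, C2 and the methylene shares the new C2-C1 bond with a four-membered ring that holds O7 and C4. C4 now bears oxygen and nitrogen on one carbon, C1 has four carbon neighbours, and C2 has three carbon neighbours plus O7. On geometries from B3LYP-D3(BJ)/def2-SVP throughout: electronic energies in the gas phase, with barriers from the minimum at the reactant end of the path. 56.1 kcal/mol at B3LYP/def2-SVP, 55.7 kcal/mol at B3LYP-D3(BJ)/def2-SVP: this step's barrier moves by -0.4 kcal/mol between the two. Over 118 steps of the class, computed alike, that change has a median of -0.4 kcal/mol; its middle eight tenths run from -0.9 kcal/mol to +0.4 kcal/mol: this step lies inside that span. The class's median move is small, -0.4 kcal/mol, so it is the allowance that counts; take the barrier at B3LYP/def2-SVP of a next step computed alike and add the median of its class; the barrier at B3LYP-D3(BJ)/def2-SVP should lie within 0.8 kcal/mol of that: in the class itself that held for eight of ten or more of the steps. Two distances for this step: 0.4 kcal/mol between its barriers at B3LYP/def2-SVP and at B3LYP-D3(BJ)/def2-SVP as they stand, 0.0 kcal/mol once the median is added (55.7 kcal/mol): the latter is within the allowance. This step is one of the 118 steps counted.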